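The forecaster thought at once of a ring closure in which a single new bond is made and none is broken. The reactant `C[C:8]1=[CH:1]C[N:2]=[C:6]1N` is a five-membered ring; the product `C[C:8]1=[C:6](N)[N:2]2C[CH:1]21` is a bicycle in which a four-membered ring and a three-membered ring share the edge between C1 and N2. As drawn, C1-N2 forms, C8-C1 drops to a single bond, C6-C8 rises to a double bond and C6-N2 drops to a single bond. A methylene group links C1 and N2 on both sides of the arrow, an amino group stands on C6 and a methyl group on C8.

The forecaster reasoned that the two double bonds of the reactant make up a conjugated four-electron unit that closes on itself inside a small ring. It reasoned that the ring already keeps C1 and N2 near each other, which should ease their approach. The forecaster argued that the product would pay for two small fused rings and for the lost conjugation. In the forecaster's view the amino and methyl groups could not make up for that cost. A climb to a product of high energy was therefore expected, with a high barrier. The forecaster inferred that the transition state should look like the product, with C1 pyramidalised. The new bond was expected to be somewhat stretched beyond an ordinary carbon-nitrogen single bond at that point.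

The geometry comes first in the calculated account. The optimised saddle point has C1-N2 at 1.94 Å at the transition state, and the same pair of atoms ends as C1-N2 at 1.50 Å at the product end of the path. On this distance, the blind forecast of 1.85 Å for C1-N2 at the transition state was 0.09 Å too short, which counts as a hit.

The next question is how the electrons are shared out at the saddle point. A convention is needed here: by bond order is meant the Wiberg bond order in the IAO basis, by charge the IAO charge, at B3LYP-D3(BJ)/def2-SVP. The analysis finds C1-N2 with a bond order of 0.51 at the transition state, beside C8-C1 with a bond order of 1.12. The other two bonds of the four-atom unit appear as C6-C8 with a bond order of 1.37 and C6-N2 with a bond order of 1.13. The charges at the two ends of the new bond can be followed as well. The carbon end carries -0.16 e on C1 at the reactant end of the path and 0.07 e on C1 at the transition state. The nitrogen end carries -0.39 e on N2 at the reactant end of the path and -0.47 e on N2 at the transition state. As for the course of the changes, along the path the bonds change in one stage. Expressed as progress, C1-N2 stands at 49% of its change in bond order at the transition state. Regarding the place of the saddle point along the path, the blind forecast that the transition state would be late does not hold: the transition state is central.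

What remains is the energy. For all that follows, barriers are counted from the minimum at the reactant end of the path; unless something else is named they are given in electronic energy, in the gas phase, at ωB97M-V/def2-TZVP//B3LYP-D3(BJ)/def2-SVP. The two minima are separated by a reaction energy of 58.2 kcal/mol in electronic energy between the minima at the two ends of the path at ωB97M-V/def2-TZVP//B3LYP-D3(BJ)/def2-SVP in the gas phase. How high the saddle point stands was examined with three functionals on one set of geometries. One of them yields an 81.6 kcal/mol barrier in electronic energy above the minimum at the reactant end of the path at B3LYP-D3(BJ)/def2-SVP in the gas phase. A second yields an 82.2 kcal/mol barrier in electronic energy above the minimum at the reactant end of the path at M06-2X/def2-TZVP//B3LYP-D3(BJ)/def2-SVP in the gas phase. The third, which is the reference of this discussion, yields an 81.9 kcal/mol barrier in electronic energy above the minimum at the reactant end of the path at ωB97M-V/def2-TZVP//B3LYP-D3(BJ)/def2-SVP in the gas phase. The blind forecast of 52.0 kcal/mol for the barrier in electronic energy above the minimum at the reactant end of the path at ωB97M-V/def2-TZVP//B3LYP-D3(BJ)/def2-SVP in the gas phase was 29.9 kcal/mol too low.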